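In `C=[CH:1][C@:7](C)(N)[C:8](N)=[O:9]>>C=[CH:1][O:9]/[C:8](N)=[C:7](\C)N`, C1-O9 has to be made and C7-C1 has to be broken. The steps classed with this one are steps that start from one molecule, taken from two public data sets and computed anew; they share one pattern of bonds with it: a carbon-oxygen bond forms, a carbon-carbon bond breaks, a carbon-carbon single bond becomes a double bond and a carbon-oxygen double bond becomes a single bond. In the steps of one class the same bonds change and the same ones share an atom; the members have at most 10 non-hydrogen atoms.

What is the starting molecule? It is an open-chain amide. C8 carries O9 by a double bond, bears an amino group and is joined to C7. C7 is a stereocentre with four different groups: a methyl group, an amino group, C8 and a vinyl group. C1 is the inner carbon of that vinyl group, and a methylene group is its outer end.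

Which atoms does the new bond join? O9 is the carbonyl oxygen of the amide, and C1 is the vinyl carbon attached to C7. In the reactant these two atoms stand three bonds apart. At the saddle point the reacting atoms C1, C7, C8 and O9 form a ring of four atoms.

What becomes of the bonds between C7, C8 and O9? C7-C8 rises to a double bond, and C8-O9 drops to a single bond.

What is new in the product? It is an open-chain vinyl ether, with the vinyl group now on O9. C8 bears O9 and an amino group, and C7 bears a methyl group and an amino group. As drawn, O9 and the methyl group stand on the same side of the new double bond.

In this class one molecule passes through the saddle point; its barriers here are measured from the minimum at the reactant end of the path, at B3LYP-D3(BJ)/def2-SVP, gas phase, on that level's own geometries and harmonic frequencies. To the electronic barrier is added the change in zero-point energy, the energy that a molecule's vibrations keep even at absolute zero. -2.6 kcal/mol: that is the correction of this step, whose barrier is 80.9 kcal/mol in electronic energy and 78.3 kcal/mol with zero-point energy. The class is counted over 244 steps: their median correction is -2.4 kcal/mol, and four in five of them fall between -3.3 kcal/mol and -1.3 kcal/mol; the step told here lies inside that range. To estimate a further step of this class, take 2.4 kcal/mol off its electronic barrier and expect to be within 1.1 kcal/mol, as for at least four in five counted steps. What the median correction gives here, 78.5 kcal/mol, misses the computed 78.3 kcal/mol by 0.2 kcal/mol: inside the margin.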